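The bonds at stake stand in the labels of `C=C(/[C:4](C)=[CH:6]\O)[NH:7]C>>C=C1[C-:4](C)[C@@H:6](O)[N@@H+:7]1C`: N7-C6 forms, and C4-C6 drops to a single bond. A carbon-nitrogen bond forms and a carbon-carbon double bond becomes a single bond: this pattern the step shares with the other members of its class, steps that start from one molecule, all from a public data set, all recomputed alike. For the class it counts which bonds change and which of them share an atom, nothing else in the molecule; no member has more than 10 non-hydrogen atoms. The reactant is a neutral open-chain diene, four carbons in a row with a double bond at each end of the chain. The chain starts at a terminal methylene group, whose partner in the double bond is an inner carbon carrying the amine nitrogen N7. N7 bears one hydrogen and one methyl group. The same inner carbon is singly bonded to C4, and C4 carries a methyl group. C6 ends the chain as an enol carbon, with one hydrogen and a hydroxyl group. Counted along the chain, N7 and C6 stand three bonds apart, with the inner carbon and C4 between them. The product is a four-membered ring of N7, C6, C4 and the inner carbon. N7 now bears a formal positive charge, C4 a formal negative charge, and C6 has oxygen and nitrogen as neighbours on one saturated carbon. N7 and C6 are drawn as stereocentres. Both barriers are electronic energies in the gas phase, counted from the minimum at the reactant end of the path, on geometries from B3LYP-D3(BJ)/def2-SVP. At B3LYP-D3(BJ)/def2-SVP this step's barrier is 63.6 kcal/mol, at ωB97M-V/def2-TZVP 62.0 kcal/mol: a move by -1.6 kcal/mol. The class's own record, 96 steps computed alike: a median move of -0.5 kcal/mol, eight of ten from -3.4 kcal/mol to +2.8 kcal/mol: this step lies inside that span. The class's median move is small, -0.5 kcal/mol, so it is the allowance that counts; for a next step of this class computed alike, add the class's median to its barrier at B3LYP-D3(BJ)/def2-SVP and allow 3.3 kcal/mol either way for the barrier at ωB97M-V/def2-TZVP: of the steps counted, eight of ten or more bear that out. This step's own barriers, 63.6 kcal/mol at B3LYP-D3(BJ)/def2-SVP and 62.0 kcal/mol at ωB97M-V/def2-TZVP, differ by 1.6 kcal/mol; adding the median gives 63.1 kcal/mol and leaves 1.1 kcal/mol: within the allowance. This step is one of the 96 steps counted.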